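A: `[H]/N=[CH:9]\[CH2:2]O` and `[O-:10][NH+:13]=[CH2:11]` are the starting structures of the first reaction; `CC(C)(NN)[C:5](C)=[O:7]` and `[H][H]` are those of the second reaction.

B: Start with C9 and C2 in the imine.

A: C9 is the imine carbon. It bears one hydrogen and a double bond to a nitrogen that carries a hydrogen of its own. C2 is a methylene carbon, bonded to C9 and to a hydroxyl group. The skeleton is a chain of two carbons with a heteroatom at each end.

B: Now O10, N13 and C11 in the nitrone.

A: C11 is a methylene end, doubly bonded to N13. N13 carries one hydrogen and the positive formal charge. O10 is bonded to N13 and carries the negative formal charge.

B: Next C5 and O7 in the ketone.

A: C5 is the carbonyl carbon and O7 its oxygen. C5 bears a methyl group and a carbon that carries two further methyl groups, a hydrazine group and no hydrogen. The other starting structure is the hydrogen molecule, with Ha bonded to Hb. Nothing in the second reaction's drawing bears a formal charge.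

B: Back to C2 and C9. Draw the change from start to end.

A: The first reaction runs `[H]/N=[CH:9]\[CH2:2]O.[O-:10][NH+:13]=[CH2:11]>>[H]/N=[CH:9]\[O:10][NH:13][CH2:11][CH2:2]O`. C2-C9 breaks. C2-C11 forms, and C9-O10 forms. C11-N13 drops to a single bond. Read along the product from the left: a nitrogen with its hydrogen, the double bond to C9, then O10, N13, C11, C2 and the hydroxyl group. Neither N13 nor O10 carries a formal charge in the product.

B: So the carbon skeleton of the imine comes apart at C2-C9.

A: Yes. The methylene carbon C2 keeps its two hydrogens and its hydroxyl group and ends on C11. The imine carbon C9 keeps its hydrogen and its double bond to nitrogen and ends on O10. C11 now stands between N13 and C2. At the transition state the reacting atoms C2, C9, O10, N13 and C11 form a ring of five atoms.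

B: The hydrogen on the nitrogen at C9 and the hydrogen of the hydroxyl group on C2 stay where they were drawn.

A: They do: each stands on the same atom on both sides, and so does the hydrogen on N13. Every bond that forms or breaks here joins heavy atoms.

B: Now the carbonyl group at C5 and the pair Ha and Hb.

A: The second reaction runs `CC(C)(NN)[C:5](C)=[O:7].[H][H]>>CC(C)(NN)[CH:5](C)[OH:7]`. Ha-Hb breaks. C5-Hb forms, and O7-Ha forms. C5-O7 drops to a single bond. The ketone has become a secondary alcohol: C5 now carries four single bonds, and O7 is the oxygen of a new hydroxyl group. The hydrazine group and the three methyl groups are drawn unchanged on both sides. At the transition state the reacting atoms C5, O7, Ha and Hb form a ring of four atoms.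

B: Set the two drawings side by side, starting from the carbon-oxygen double bond of the carbonyl group.

A: Each reaction takes a double bond at a carbon down to a single bond: carbon to nitrogen in the first reaction, carbon to oxygen in the second. In each, two bonds form and one breaks. The bond that breaks joins two carbons in the first reaction and two hydrogens in the second. A hydroxyl group stands in both products. In the first reaction it was there at the start; in the second it is new. Counted across both drawings, one or more of the bonds that form or break in the second reaction end at a hydrogen atom, in the first reaction none does; both start from two molecules and end as one; the two are paired because their electronic barriers lie within 5.0 kcal/mol, their heavy atoms within three, they share no molecule and are not of one class.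

B: Ha and Hb both stand in the ring of four atoms.

A: Each barrier is counted from the separated molecules; all stand at ωB97M-V/def2-TZVP on geometries from B3LYP-D3(BJ)/def2-SVP in the gas phase. Temperature 298.15 K; zero-point and thermal terms from a frequency calculation at B3LYP-D3(BJ)/def2-SVP.

The barrier of the first reaction, kind by kind, in kcal/mol: 67.7 (electronic energy), 67.7 (with zero-point energy), 67.0 (enthalpy), 79.9 (free energy, harmonic, 1 atm), 78.1 (free energy, low modes after Grimme, 1 M).

From electronic energy to free energy, the second reaction's barrier in kcal/mol reads 68.8 (electronic energy), 71.7 (zero-point energy added), 69.7 (enthalpy), 79.2 (free energy, harmonic, 1 atm), 77.1 (free energy, low modes after Grimme, 1 M).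

Moving the standard state from 1 atm to 1 M lowers both free-energy barriers by 1.9 kcal/mol at 298.15 K (RT ln 24.46): in each reaction two molecules become one saddle point. The low modes' treatment after Grimme moves the first reaction's barrier by about +0.2 and the second's by about -0.2 kcal/mol in the last step, apart from the standard state.

In electronic energy the second reaction's barrier is the higher by 1.1 kcal/mol; in free energy (low modes after Grimme, 1 M) the two lie within 1.0 kcal/mol of each other: the gap has closed to within that mark. Step by step, the first reaction's barrier less the second's changes by -2.9 with zero-point energy, by +1.3 on the way to enthalpy, by +3.4 on the way to free energy and by +0.3 kcal/mol in the last step: together +2.1 kcal/mol, from -1.1 kcal/mol in electronic energy to +1.0 kcal/mol in free energy (low modes after Grimme, 1 M); a plus raises the first reaction's barrier against the second's. The largest of the four parts is that of the step to free energy; in 42 of every 100 pairs of this kind (a hydrogen at the changing bonds in one reaction alone; both from two molecules to one) chosen as this one is, computed alike, in which one step leads at all, the same step leads; the step to free energy and zero-point energy pull against each other. From enthalpy to free energy (harmonic, 1 atm) the first reaction's barrier shifts by +12.9 and the second reaction's by +9.5 kcal/mol; 3.4 kcal/mol lies between the two steps, and the higher one is the first reaction's. Of the first reaction's step of +12.9 kcal/mol from enthalpy to free energy (harmonic, 1 atm), translation gives +10.6, rotation +5.3, the vibrations -3.0 kcal/mol. The second reaction: translation +8.4, rotation +0.9, vibrations +0.2 kcal/mol: together the step of +9.5 kcal/mol from enthalpy to free energy (harmonic, 1 atm). The gap between the two steps comes from the motion of whole molecules (translation and rotation), 6.6 kcal/mol; 3.2 kcal/mol of it is taken back by the vibrations; in 82 of 100 pairs of this kind in which this step leads the larger of the two differences comes from the motion of whole molecules. In this pair the two zero-point steps stand the other way round; in 67 of 100 pairs of this kind the zero-point step is the lower where a hydrogen is among the atoms whose bonds form or break; this share is counted over all pairs of the kind, and asks only which zero-point step is the lower.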